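`O=c1o[cH:2][cH:8][c:9](C(F)(F)F)[cH:3]1.CS[C:1]#[CH:7]`

The two reactions differ at one place: C1 of the alkyne carries a methylthio group in one member and a hydrogen atom in the other. The methylthio member is drawn with its labels as `O=c1o[cH:2][cH:8][c:9](C(F)(F)F)[cH:3]1.CS[C:1]#[CH:7]>>CS[C:1]1=[CH:7][C@H:3]2C(=O)O[C@@H:2]1[CH:8]=[C:9]2C(F)(F)F`, and the hydrogen member uses the alkyne `[CH:7]#[CH:1]` in its place. The ring partner `O=c1o[cH:2][cH:8][c:9](C(F)(F)F)[cH:3]1` is the same in both. In that ring C3 stands next to the carbonyl carbon and C2 next to the ring oxygen, while C8 and C9 link these two atoms on the other side, with the trifluoromethyl group on C9. Two bonds form, C3-C7 and C2-C1. The product is drawn with double bonds at C9-C8 and C7-C1. The varied group therefore sits directly on an atom that gains a bond, and the second alkyne carbon, C7, gains one as well.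

What does the group do to the barrier? Does the change show at C2-C1, at C3-C7, or at both? Does the end of the step shift as well?

Unless something else is named, an energy here is an electronic energy at ωB97M-V/def2-TZVP on geometries from B3LYP-D3(BJ)/def2-SVP in the gas phase, and a barrier is counted from the separated molecules. In the calculation, from the hydrogen member to the methylthio member the barrier in electronic energy above the separated molecules at ωB97M-V/def2-TZVP//B3LYP-D3(BJ)/def2-SVP in the gas phase goes down by 2.4 kcal/mol, from 21.8 kcal/mol to 19.4 kcal/mol.

The transition states come next, one bond at a time. The group stands on C1. The bond to ask about is the one that C1 makes with the ring: C2-C1 at the transition state of the hydrogen member, 2.22 Å, is shorter than that bond at the transition state of the methylthio member, 2.31 Å. At the alkyne's other carbon, C3-C7 at the transition state of the hydrogen member, 2.25 Å, is longer than that bond at the transition state of the methylthio member, 2.18 Å. Inside the methylthio saddle point, C3-C7 at the transition state of the methylthio member, 2.18 Å, is shorter than C2-C1, 2.31 Å. Inside the hydrogen saddle point, C3-C7 at the transition state of the hydrogen member, 2.25 Å, and C2-C1, 2.22 Å, are about the same.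

Bond orders are Wiberg bond orders in the IAO basis, at B3LYP-D3(BJ)/def2-SVP. How far has each bond come at the saddle point? For the hydrogen case, at the transition state of the hydrogen member, C2-C1 and C3-C7 are about equally far along. Across the pair, the mean share of their change in bond order that the two forming bonds have made at the transition state of the hydrogen member, 33%, and that at the transition state of the methylthio member, 32%, are about the same. On the position along the path, the transition state is early in both members. How evenly do the two new bonds change? The optimised structures give this: the synchronicity at the transition state of the hydrogen member, 0.98, is larger than that at the transition state of the methylthio member, 0.91.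

Where does the step end? On the product side, the reaction energy in electronic energy between the separate, relaxed molecules of the two sides at ωB97M-V/def2-TZVP//B3LYP-D3(BJ)/def2-SVP in the gas phase for the methylthio member, -43.6 kcal/mol, is lower than that for the hydrogen member, -41.7 kcal/mol. A second computed pair of barriers stands beside the first: the barrier in electronic energy above the separated molecules at B3LYP-D3(BJ)/def2-SVP in the gas phase for the methylthio member, 14.9 kcal/mol, is lower than that for the hydrogen member, 17.7 kcal/mol.

How does the barrier stand beside the C2-C1 distance at the transition state?

In this pair the lower barrier in electronic energy above the separated molecules at ωB97M-V/def2-TZVP//B3LYP-D3(BJ)/def2-SVP in the gas phase goes with the longer C2-C1 distance at the transition state.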